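The atoms, their bonds and the order in which they are joined stay the same on both sides of this step, and only the orientation of one ring about one bond changes. `c1c(c(C[S:11][c:2]2[n:8](-[c:9]3[cH:5]cc(F)c[c:6]3[F:4])[c:12]([N:3](C)[c:1]3ccc(c(c3)OC)OC)[cH:7]n2)c(F)cc1)F` The moving part is N8-C9, the bond from a nitrogen of the imidazole ring to the six-membered ring that carries F4. On the imidazole ring, N3 carries a methyl group and a dimethoxyphenyl ring, while S11 leads to a benzyl group with fluorine on both of its ortho carbons. The step is a rotation about the bond that joins two aromatic rings, through the flat form. Around N8-C9, C6 bears a fluorine, C5 bears a hydrogen, C12 bears a nitrogen substituent and C2 bears a sulfur substituent. The energies and coordinates were produced by the neural network potential OrbMol v2.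

The forecaster, given only the drawing and the motion, noted ortho substituents on both rings and placed the six-membered ring almost at right angles to the imidazole at the start, tilted somewhat away by the unsymmetrical pattern and by contacts with the neighbouring aryl and benzyl groups. It judged the pull toward flatness weak, as the lone pair of the electron-rich nitrogen was already committed to the five-membered ring. For the passage it saw F4 moving past the large S11 and H5 moving past N3 with its methyl and aryl groups, and it took the pairing of the small hydrogen with the bulky amine as the milder option. It also reasoned that the five-membered ring splayed its substituents outward, which widened the gaps. The sulfide and the amine could rotate away and bend out of plane, and the ring bonds could distort, so a relaxed path would ease much of the strain. Fluorine against sulfur remained the main cost in its view, along with the lost favourable contacts. On that reasoning it settled on a barrier of middling height.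

The potential mimics ωB97M-V with def2-TZVPD. In the flat form C12 lines up with C5, and C2 with C6. Barriers start from the starting form, as gas-phase electronic energy. The calculation returns a 24.3 kcal/mol barrier. A single initial conformer stands behind the barrier. For the barrier the forecast was 13.0 kcal/mol, 11.3 kcal/mol too low. The second minimum sits 1.7 kcal/mol above the first, which leaves a barrier of 22.6 kcal/mol for the way back. The angular course of the step comes next. In the starting form the twist about N8-C9 is about 65°, at the top of the barrier 5°, in the final form about 55°. On the twist at the start the forecaster gave 75°, which is about 10° too wide. The geometry of the passage can now be set beside the forecaster's reading of it. At the top of the barrier the dihedral angle C12-N8-C9-C6 comes to 177°. Where C12 passes C5, N3···H5 closes to 2.03 Å at the top of the barrier. On the edge where C2 faces C6, the closest contact at the top of the barrier is S11···F4 at 2.70 Å. In the starting form N8-C9 is 1.42 Å, at the top of the barrier 1.45 Å, in the final form 1.42 Å. A further motion accompanies the step. The group joined through N3-C12 turns as well. The passage with C12 facing C6 was not computed.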